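`COC(=O)c1ccc[c:3]([O:4]/[C:6](C)=[N:2]/C)c1`

A methyl ester group stands on the benzene ring, meta to the ring carbon C3. C3 carries O4, and O4 is bonded to C6, which bears a methyl group. N2 bears a methyl group as well. The step as drawn is `COC(=O)c1ccc[c:3]([O:4]/[C:6](C)=[N:2]/C)c1>>COC(=O)c1ccc[c:3]([N:2](C)[C:6](C)=[O:4])c1`. The step drawn here, read from left to right, is a Chapman rearrangement.

What is the molecule on the left? It is an aryl imidate, in which C6 holds O4 by a single bond and N2 by a double bond. The nitrogen N2 has no bond to the ring, and the atoms C3, O4, C6 and N2 form an open chain.

What is the molecule on the right? It is a tertiary amide. N2 stands on the ring at C3, and C6 is a carbonyl carbon with O4 as its oxygen. O4 has no bond to the ring. Neither molecule carries a formal charge.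

Which bonds are new, and which are gone? One bond forms: C3-N2, which joins the two ends of the chain. One bond breaks: C3-O4 is lost. C3 is the one ring atom at which a bond forms or breaks.

What becomes of the two bonds at C6? O4-C6 rises to a double bond, and C6-N2 drops to a single bond. Each of these two joins the same pair of atoms on both sides.

Energies, geometries and harmonic frequencies alike come from B3LYP-D3(BJ)/def2-SVP, gas phase; in this class one molecule becomes another; a reaction energy here is the product side's energy less the reactant side's, taken between the reactant and the product, each at its lowest located minimum. This step's reaction energy: -20.6 kcal/mol in electronic energy, -19.9 kcal/mol with zero-point energy; the correction is +0.7 kcal/mol. The correction is a change in zero-point energy, the energy that every vibration keeps even at absolute zero: as many molecules leave as entered, and what changes is how stiff the vibrations are. Leaving the class aside and counting all 14,077 computed steps in which one molecule becomes another, none larger than 26 non-hydrogen atoms, the middle one of the corrections is 0.0 kcal/mol; four in five stay between -0.9 kcal/mol and +1.8 kcal/mol; so a step of no known class is estimated by its electronic reaction energy unchanged, with 1.8 kcal/mol as the margin. The 151 steps counted for this class have their median correction at +0.6 kcal/mol, and four in five of the corrections lie between +0.3 kcal/mol and +0.8 kcal/mol; the step told here stands inside that range. To estimate the reaction energy with zero-point energy of a further step of this class, add 0.6 kcal/mol to its electronic reaction energy and allow 0.3 kcal/mol, as far as that range reaches from the median; the margins told here describe the correction's spread, not the reaction energy's accuracy. Here the rule by the count of molecules leaves -20.6 kcal/mol as it stands, and the calculation gives -19.9 kcal/mol: a gap of 0.7 kcal/mol, inside that rule's margin of 1.8 kcal/mol. The class's rule on this step: -20.6 kcal/mol plus 0.6 kcal/mol gives -20.0 kcal/mol, 0.1 kcal/mol from the computed -19.9 kcal/mol, inside the class's margin of 0.3 kcal/mol; the nearer estimate is the class's.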